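Which groups sit on the reacting atoms? In the bromoketene `O=[C:1]=[CH:6]Br`, C6 carries a bromine and a hydrogen and is doubly bonded to C1, the central carbon, which also bears the ketene oxygen. In the aldehyde `CC(C)[CH:7]=[O:8]`, C7 carries a hydrogen and an isopropyl group and is doubly bonded to O8. C6-C7 forms and C1-O8 forms, while C6-C1 drops to a single bond and C7-O8 drops to a single bond. The product `CC(C)[C@H]1OC(=O)[C@@H]1Br` is a four-membered lactone with the bromine and the isopropyl group on adjacent ring carbons.

What barrier would the structures lead one to? The forecaster reasoned that C1 would be strongly electrophilic and that O8 would attack it first, with C6-C7 closing afterwards. The forecaster argued that the bromine on C6 would make C1 still more electrophilic and so lower the barrier. The isopropyl group on C7 was thought to help O8 act as the nucleophile. The forecaster reasoned that no Lewis acid or solvent would stabilize the polar transition state, and it concluded that this would keep the barrier up.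

What energy change would one expect for the whole step? The forecaster reasoned that trading two pi bonds for two sigma bonds would release energy, and it thought that the cumulated ketene would give up still more on becoming an ester-type carbonyl. The forecaster judged that the four-membered ring and some lost conjugation would pay part of this back, and it concluded that the reaction would stay clearly exothermic.

How high is the barrier in the calculation? Barriers are counted from the separated molecules; unless something else is named they are given in electronic energy, in the gas phase, at ωB97M-V/def2-TZVP//B3LYP-D3(BJ)/def2-SVP. For this saddle point the calculation finds a barrier in electronic energy above the separated molecules at ωB97M-V/def2-TZVP//B3LYP-D3(BJ)/def2-SVP in the gas phase that comes to 17.7 kcal/mol. The blind forecast of 30.0 kcal/mol for the barrier in electronic energy above the separated molecules at ωB97M-V/def2-TZVP//B3LYP-D3(BJ)/def2-SVP in the gas phase lies 12.3 kcal/mol over the calculated value.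

Where do the products end up? The two sides of the step are separated by a reaction energy in electronic energy between the separate, relaxed molecules of the two sides at ωB97M-V/def2-TZVP//B3LYP-D3(BJ)/def2-SVP in the gas phase that comes to -37.7 kcal/mol. Concerning that energy, the blind forecast of -30.0 kcal/mol for the reaction energy in electronic energy between the separate, relaxed molecules of the two sides at ωB97M-V/def2-TZVP//B3LYP-D3(BJ)/def2-SVP in the gas phase lies 7.7 kcal/mol over the calculated value.

How much does the barrier depend on the method? Keeping the structures of the saddle point and of the minima on both sides as B3LYP-D3(BJ)/def2-SVP gave them, the barrier in electronic energy above the separated molecules in the gas phase is 14.1 kcal/mol at B3LYP-D3(BJ)/def2-SVP, 16.9 kcal/mol at B3LYP/6-31G(d), 12.0 kcal/mol at B3LYP-D3(BJ)/6-31G(d), 12.7 kcal/mol at PBE0-D3(BJ)/def2-TZVP and 17.7 kcal/mol at ωB97M-V/def2-TZVP. Each of these can also be read as a move away from the level of the geometries. Going from B3LYP-D3(BJ)/def2-SVP to B3LYP/6-31G(d)//B3LYP-D3(BJ)/def2-SVP, in electronic energy in the gas phase, raises the barrier, counted from the separated molecules, by 2.8 kcal/mol. In the other direction, going from B3LYP-D3(BJ)/def2-SVP to B3LYP-D3(BJ)/6-31G(d)//B3LYP-D3(BJ)/def2-SVP, in electronic energy in the gas phase, lowers the barrier, counted from the separated molecules, by 2.0 kcal/mol. Likewise, going from B3LYP-D3(BJ)/def2-SVP to PBE0-D3(BJ)/def2-TZVP//B3LYP-D3(BJ)/def2-SVP, in electronic energy in the gas phase, lowers the barrier, counted from the separated molecules, by 1.4 kcal/mol.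

There remains the medium around the molecules. Going from the gas phase to a conductor-like polarizable continuum model of acetonitrile at B3LYP-D3(BJ)/def2-SVP, in electronic energy, moves the barrier, counted from the separated molecules, by 0.7 kcal/mol, which counts as about the same. Next, going from the gas phase to the SMD (solvation model based on density) continuum model of acetonitrile at B3LYP-D3(BJ)/def2-SVP, in electronic energy, lowers the barrier, counted from the separated molecules, by 2.0 kcal/mol. Turning to the other solvent, going from the gas phase to a conductor-like polarizable continuum model of toluene at B3LYP-D3(BJ)/def2-SVP, in electronic energy, moves the barrier, counted from the separated molecules, by 0.3 kcal/mol, which counts as about the same. Finally, going from the gas phase to the SMD (solvation model based on density) continuum model of toluene at B3LYP-D3(BJ)/def2-SVP, in electronic energy, moves the barrier, counted from the separated molecules, by 0.9 kcal/mol, which counts as about the same.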